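`C[Se@@:9](=[O:1])[CH2:3][CH2:4]CCl`

H4-O1 must form, H4-C4 must break and C3-Se9 must break: `C[Se@@:9](=[O:1])[CH2:3][CH2:4]CCl>>C[Se:9][OH:1].ClC[CH:4]=[CH2:3]`. The step drawn here, read from left to right, is a selenoxide syn elimination. The reactant, `C[Se@@:9](=[O:1])[CH2:3][CH2:4]CCl`, has a selenium atom, Se9, drawn as a stereocentre, with a methyl group, a double bond to O1 and a single bond to the methylene carbon C3. C3 is joined to C4, a second methylene carbon, which carries H4 and a chloromethyl group. H4 passes from C4 to O1, and C3-Se9 breaks. C4-C3 rises to a double bond. One product is `C[Se:9][OH:1]`, in which Se9 bears a methyl group and a single bond to O1, and O1 bears the former H4. The other is `[CH2:3]=[CH:4]CCl`, whose double bond joins C4, the carbon with the chloromethyl group, to C3, now a methylene end. Barriers are told in electronic energy, at B3LYP-D3(BJ)/def2-SVP; every barrier is taken from the reactant at its lowest located minimum; the structures are the gas-phase ones throughout, and a solvent model is laid on them in single-point calculations. This step's barrier stands at 19.1 kcal/mol in the gas phase and at 20.8 kcal/mol in a conductor-like polarizable continuum model of acetonitrile; the shift with the change of medium is +1.7 kcal/mol. In the class as counted, 134 steps, the same change of medium shifts the barrier by +2.1 kcal/mol in the median, and by +0.8 kcal/mol to +3.0 kcal/mol in eight of ten; this step is one of the counted; it lies within that span. With a further step of the class in view, add 2.1 kcal/mol to the value in the gas phase, and the result estimates that step's barrier in the conductor-like model of acetonitrile, plus or minus 1.3 kcal/mol (so far does the span reach from its median); the margin is on the shift alone, not on how true the continuum model is; the margin of this class is larger than half of its median shift (1.3 kcal/mol against 2.1 kcal/mol): in eight of ten counted steps the barrier shifts the same way, by +0.8 kcal/mol at one end and +3.0 kcal/mol at the other. Taking this step as the case, 19.1 kcal/mol plus 2.1 kcal/mol is 21.2 kcal/mol; in the conductor-like model of acetonitrile the calculation finds 20.8 kcal/mol; the gap, 0.4 kcal/mol, lies inside the margin; with nothing added the gap would be 1.7 kcal/mol.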